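`C[C:5](=[S:2])[O:7][c:9]1ccccc1-c1cccc(F)c1`

I start with what is attached where. C5 carries a methyl group, has S2 on it as a double bond and O7 as a single bond, and O7 holds a benzene ring through C9. The ring carbon next to C9 bears a second benzene ring, and that second ring has one fluorine, meta to the link between the rings. The reaction as drawn is `C[C:5](=[S:2])[O:7][c:9]1ccccc1-c1cccc(F)c1>>C[C:5]([S:2][c:9]1ccccc1-c1cccc(F)c1)=[O:7]`.

As drawn, from left to right, this step is a 1,3 shift of an aryl group from oxygen to sulfur in O-aryl thiono compounds.

Reading the two sides against each other, C9-S2 forms and C9-O7 breaks. O7-C5 rises to a double bond and C5-S2 drops to a single bond. The methyl group stays on C5, and the two linked rings stay linked.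

The saddle point and the minima on both sides were optimised at B3LYP-D3(BJ)/def2-SVP, and every other level here is a single point on those structures. As someone who has to heat such a compound, I have three questions. How high is the climb from the starting material? How much energy does the step give back? By how much do those numbers differ from level to level?

What follows is electronic energy at B3LYP-D3(BJ)/def2-SVP in the gas phase, with each barrier counted from the reactant at its lowest located minimum, wherever nothing else is named. The calculation gives a barrier of 41.9 kcal/mol in electronic energy above the reactant at its lowest located minimum at B3LYP-D3(BJ)/def2-SVP in the gas phase. For the step as a whole it gives a reaction energy that comes to -9.6 kcal/mol in electronic energy between the reactant and the product, each at its lowest located minimum at B3LYP-D3(BJ)/def2-SVP in the gas phase.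

Now the single points, one level at a time, starting with a second functional on the same basis set. Here the climb comes out as a barrier of 42.9 kcal/mol in electronic energy above the reactant at its lowest located minimum at PBE0-D3(BJ)/def2-SVP//B3LYP-D3(BJ)/def2-SVP in the gas phase. The balance of the step stands at a reaction energy that comes to -9.9 kcal/mol in electronic energy between the reactant and the product, each at its lowest located minimum at PBE0-D3(BJ)/def2-SVP//B3LYP-D3(BJ)/def2-SVP in the gas phase.

The same functional comes next with its second basis set. This time the climb comes out as a barrier of 41.0 kcal/mol in electronic energy above the reactant at its lowest located minimum at PBE0-D3(BJ)/def2-TZVP//B3LYP-D3(BJ)/def2-SVP in the gas phase. The step itself has a reaction energy that comes to -12.2 kcal/mol in electronic energy between the reactant and the product, each at its lowest located minimum at PBE0-D3(BJ)/def2-TZVP//B3LYP-D3(BJ)/def2-SVP in the gas phase. Going from B3LYP-D3(BJ)/def2-SVP to PBE0-D3(BJ)/def2-TZVP//B3LYP-D3(BJ)/def2-SVP, in electronic energy in the gas phase, moves the barrier, counted from the reactant at its lowest located minimum, by 0.9 kcal/mol: the two values count as about the same.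

Two further levels remain, and I take them one after the other. The first of them puts the climb at a barrier of 44.1 kcal/mol in electronic energy above the reactant at its lowest located minimum at ωB97X-D/6-311+G(d,p)//B3LYP-D3(BJ)/def2-SVP in the gas phase. Its balance for the step is a reaction energy that comes to -10.9 kcal/mol in electronic energy between the reactant and the product, each at its lowest located minimum at ωB97X-D/6-311+G(d,p)//B3LYP-D3(BJ)/def2-SVP in the gas phase. Going from B3LYP-D3(BJ)/def2-SVP to ωB97X-D/6-311+G(d,p)//B3LYP-D3(BJ)/def2-SVP, in electronic energy in the gas phase, raises the barrier, counted from the reactant at its lowest located minimum, by 2.2 kcal/mol.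

The last level puts the climb at a barrier of 47.0 kcal/mol in electronic energy above the reactant at its lowest located minimum at M06-2X/def2-TZVP//B3LYP-D3(BJ)/def2-SVP in the gas phase. Its balance for the step is a reaction energy that comes to -9.3 kcal/mol in electronic energy between the reactant and the product, each at its lowest located minimum at M06-2X/def2-TZVP//B3LYP-D3(BJ)/def2-SVP in the gas phase. Going from B3LYP-D3(BJ)/def2-SVP to M06-2X/def2-TZVP//B3LYP-D3(BJ)/def2-SVP, in electronic energy in the gas phase, raises the barrier, counted from the reactant at its lowest located minimum, by 5.1 kcal/mol.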